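`C[Si](C)(C)O[C:1]1=[CH:6][CH2:7][C:5](=O)[O:9][C@@H:2]1C`

A: Start with the groups. C1 carries a silyloxy group and is doubly bonded to C6. C2, its ring neighbour, carries a methyl group and O9. C5 is the carbonyl carbon, joined to O9 and to the methylene carbon C7.

B: And the step as drawn?

A: It runs `C[Si](C)(C)O[C:1]1=[CH:6][CH2:7][C:5](=O)[O:9][C@@H:2]1C>>C[Si](C)(C)O/[C:1](=[CH:2]\C)[CH:6]=[CH2:7].O=[C:5]=[O:9]`. The step drawn here, read from left to right, is a retro-hetero-Diels-Alder loss of carbon dioxide from a 3,6-dihydro-2-pyranone to a diene.

B: Which bonds change?

A: C2-O9 and C7-C5 break. C6-C1 drops to a single bond, while C1-C2, C7-C6 and O9-C5 each rise to a double bond.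

B: What would one expect from the structures alone?

A: The forecaster mistakenly reasoned that the silyloxy oxygen on C1 would feed electron density into C2 as C2-O9 stretched, though that oxygen sits on the middle carbon of the allyl unit and cannot stabilize a positive charge at C2 by resonance. The methyl group on C2 should add to that supposed stabilization. The departing carboxylate-like unit should accept the electron pair readily. The forecaster thought all this would lower the barrier, yet it judged that a two-bond pericyclic event would still carry a cost.

B: And the energy of the whole step?

A: The forecaster argued that two single bonds would be traded for a new carbon-carbon pi bond and the strong second pi bond of carbon dioxide. It expected further gain from the conjugated diene with its silyloxy group. It concluded that the reaction would release energy, with the well-stabilized ester holding the amount back.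

B: On what footing do we count?

A: Unless something else is named, an energy here is an electronic energy at ωB97M-V/def2-TZVP on geometries from B3LYP-D3(BJ)/def2-SVP in the gas phase, and a barrier is counted from the reactant at its lowest located minimum.

B: How high is the saddle point, then?

A: The calculation finds a barrier in electronic energy above the reactant at its lowest located minimum at ωB97M-V/def2-TZVP//B3LYP-D3(BJ)/def2-SVP in the gas phase that comes to 43.2 kcal/mol. The blind forecast of 36.0 kcal/mol for the barrier in electronic energy above the reactant at its lowest located minimum at ωB97M-V/def2-TZVP//B3LYP-D3(BJ)/def2-SVP in the gas phase was 7.2 kcal/mol too low.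

B: Is there a second place to start the count?

A: Yes, and that start gives a barrier in electronic energy above the minimum at the reactant end of the path at ωB97M-V/def2-TZVP//B3LYP-D3(BJ)/def2-SVP in the gas phase that comes to 43.2 kcal/mol.

B: What do other levels give on the same structures?

A: On the geometries optimised at B3LYP-D3(BJ)/def2-SVP, the saddle point's and those of the minima on both sides, the barrier in electronic energy above the reactant at its lowest located minimum in the gas phase comes to 36.7 kcal/mol at B3LYP-D3(BJ)/def2-SVP, 39.9 kcal/mol at PBE0-D3(BJ)/def2-TZVP, 40.4 kcal/mol at ωB97X-D/6-311+G(d,p), 41.8 kcal/mol at ωB97X-D/def2-TZVP and 43.2 kcal/mol at ωB97M-V/def2-TZVP.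

B: Measured against the level of the geometries?

A: Going from B3LYP-D3(BJ)/def2-SVP to PBE0-D3(BJ)/def2-TZVP//B3LYP-D3(BJ)/def2-SVP, in electronic energy in the gas phase, raises the barrier, counted from the reactant at its lowest located minimum, by 3.2 kcal/mol. Next, going from B3LYP-D3(BJ)/def2-SVP to ωB97X-D/6-311+G(d,p)//B3LYP-D3(BJ)/def2-SVP, in electronic energy in the gas phase, raises the barrier, counted from the reactant at its lowest located minimum, by 3.7 kcal/mol. Then, going from B3LYP-D3(BJ)/def2-SVP to ωB97X-D/def2-TZVP//B3LYP-D3(BJ)/def2-SVP, in electronic energy in the gas phase, raises the barrier, counted from the reactant at its lowest located minimum, by 5.1 kcal/mol.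

B: What does a continuum medium do?

A: For the polar case, going from the gas phase to a conductor-like polarizable continuum model of acetonitrile at B3LYP-D3(BJ)/def2-SVP, in electronic energy, lowers the barrier, counted from the reactant at its lowest located minimum, by 3.0 kcal/mol, and going from the gas phase to the SMD (solvation model based on density) continuum model of acetonitrile at B3LYP-D3(BJ)/def2-SVP, in electronic energy, lowers the barrier, counted from the reactant at its lowest located minimum, by 2.4 kcal/mol. For the other, going from the gas phase to a conductor-like polarizable continuum model of toluene at B3LYP-D3(BJ)/def2-SVP, in electronic energy, lowers the barrier, counted from the reactant at its lowest located minimum, by 1.5 kcal/mol, and going from the gas phase to the SMD (solvation model based on density) continuum model of toluene at B3LYP-D3(BJ)/def2-SVP, in electronic energy, moves the barrier, counted from the reactant at its lowest located minimum, by 0.9 kcal/mol, which counts as about the same.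

B: Where does the step lead?

A: The path closes on a reaction energy of 2.7 kcal/mol in electronic energy between the minima at the two ends of the path at ωB97M-V/def2-TZVP//B3LYP-D3(BJ)/def2-SVP in the gas phase. The calculation also has a reaction energy of 2.9 kcal/mol in electronic energy between the separate, relaxed molecules of the two sides at ωB97M-V/def2-TZVP//B3LYP-D3(BJ)/def2-SVP in the gas phase. The geometry's own level gives a reaction energy of 1.0 kcal/mol in electronic energy between the minima at the two ends of the path at B3LYP-D3(BJ)/def2-SVP in the gas phase. As for the balance of the step, the blind forecast of -9.0 kcal/mol for the reaction energy in electronic energy between the separate, relaxed molecules of the two sides at ωB97M-V/def2-TZVP//B3LYP-D3(BJ)/def2-SVP in the gas phase was 11.9 kcal/mol too low.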